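Bonds to make and break in this one, straight off the labels: `C#[C:8][O:4]C/[C:2](C)=[CH:3]/O>>C#[C:8][CH:3](O)[C:2]1(C)C[O:4]1`. A carbon-carbon bond forms, a carbon-oxygen bond forms, a carbon-oxygen bond breaks and a carbon-carbon double bond becomes a single bond: this step and the other members of its class, steps that start from one molecule, taken from a public data set and computed anew, share this pattern of bonds. Of a structure only the changing bonds, and which of them have an atom in common, decide on membership; 10 non-hydrogen atoms is the largest member's size. For this molecule, by label: C3-C8 forms, C2-O4 forms, O4-C8 breaks, and C2-C3 drops to a single bond. The reactant is an open chain with no ring in it. One end is a terminal alkyne whose inner carbon, C8, is bound to O4, an alkynyl ether linkage. From O4 the chain runs to a methylene carbon and on to C2. C2 carries a methyl group as well and is one end of the carbon-carbon double bond; C3, the other end, carries one hydrogen and a hydroxyl group, making this part an enol. Note to self: the two atoms that take new partners, C2 and C3, are the two ends of that double bond, and the two partners, O4 and C8, are the two atoms of the bond that breaks. At the saddle point the reacting atoms C2, C3, C8 and O4 form a ring of four atoms. New in the product is a three-membered epoxide ring of O4, C2 and the methylene carbon, with C2 a ring carbon bearing the methyl group and C3. C3 now bears the ethynyl group, the hydroxyl group and one hydrogen. Counted from the minimum at the reactant end of the path: electronic energies, gas phase, geometries from B3LYP-D3(BJ)/def2-SVP throughout. At B3LYP/def2-SVP this step's barrier is 71.4 kcal/mol, at B3LYP-D3(BJ)/def2-SVP 70.5 kcal/mol: a move by -0.9 kcal/mol. Of its class 125 steps are computed alike: for them that move has a median of -0.6 kcal/mol, and eight of ten lie between -1.5 kcal/mol and +0.1 kcal/mol: this step lies inside that span. Here the allowance outweighs the class's median move, -0.6 kcal/mol; take the barrier at B3LYP/def2-SVP of a next step computed alike and add the median of its class; the barrier at B3LYP-D3(BJ)/def2-SVP should lie within 0.9 kcal/mol of that: the sum lay that near in eight of ten or more of the steps counted. This step's own barriers, 71.4 kcal/mol at B3LYP/def2-SVP and 70.5 kcal/mol at B3LYP-D3(BJ)/def2-SVP, differ by 0.9 kcal/mol; with the median added the sum reads 70.8 kcal/mol and misses by 0.3 kcal/mol: within the allowance. The 125 steps counted include this step.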